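`[CH3:5][CH3:8].C/[CH:9]=[C:3](/C)N`

Notes to self on the double hydrogen transfer. Start with what sits on the atoms. C3 of the enamine carries an amino group and a methyl group. C9, across the double bond from it, carries a methyl group and one hydrogen. C5 and C8 are the two carbons of ethane, and they carry nothing but hydrogens. The nitrogen is the one heteroatom anywhere in the drawing. The whole step as drawn: `[CH3:5][CH3:8].C/[CH:9]=[C:3](/C)N>>[CH2:5]=[CH2:8].C[CH2:9][CH:3](C)N`.

Reading the labels: H5 leaves C5 and lands on C9, and H8 leaves C8 and lands on C3. C3-H8 and C9-H5 form. C8-H8 and C5-H5 break. C8-C5 rises to a double bond and C3-C9 drops to a single bond. Two bonds form and two break, ethane comes out as ethylene, and the enamine comes out as a saturated amine. In the drawn amine, C3 holds the amino group, the methyl group, the former H8 and C9. At the transition state the reacting atoms form a ring of six atoms: C5, H5, C9, C3, H8, C8.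

What would one guess from the drawing alone? The forecaster reasoned that an alkane was a very poor hydrogen donor. It argued that the bonds from carbon to hydrogen were strong and unpolarized, with no lone pair or weak bond to drive their loss. The forecaster thought the gain from the new double bond would come only late. The barrier was expected to stand above that of familiar dihydrogen donors.

On the sequence, the forecaster reasoned that the amino group on C3 would polarize the enamine and make C9 the electron-rich end. The hydrogen travelling to C9 should move first in a proton-like way, with C5-H5 stretching and breaking ahead of C8-H8. C8-H8 would then leave in a hydride-like way toward C3.

The forecaster concluded that the path would hold one transition state and no intermediate, a single stage. The forecaster judged that trading one double bond for another would be close to even in energy. The transition state should then lie central on the path.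

Things to check on the way along: where the top lies, how high the top is, and in what sequence the bonds go. Two conventions come along for the rest of these notes. For the energies, barriers are counted from the complex of the two partners; unless something else is named they are given in electronic energy, in the gas phase, at B3LYP-D3(BJ)/def2-SVP. For the bonds, the bond orders are of Wiberg's kind, in the IAO basis.

Near the start of the stretch, the thing to look at is H5 and H8: each has a carbon it sits on and a carbon it goes to, four distances in all. 1% into the stretch of the path in which the bonds change, the electronic energy at B3LYP-D3(BJ)/def2-SVP in the gas phase stands at 24.1 kcal/mol above the complex of the two partners; C3-H8 is 1.87 Å long (bond order 0.05), C9-H5 is 1.87 Å long (0.06), C8-H8 is 1.10 Å long (0.91), C5-H5 is 1.09 Å long (0.91).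

Now the top of the climb. Where along the stretch does the top sit? The transition state lies at 42% of the stretch of the path in which the bonds change. The blind forecast that the transition state would be central holds: judged by how far the bond changes have come, the transition state is central.

How high is the top? Here the climb comes out as a barrier in electronic energy above the complex of the two partners at B3LYP-D3(BJ)/def2-SVP in the gas phase that comes to 56.2 kcal/mol. Next to that comes a barrier in electronic energy above the complex of the two partners at ωB97M-V/def2-TZVP//B3LYP-D3(BJ)/def2-SVP in the gas phase that comes to 62.2 kcal/mol. The blind forecast of 65.0 kcal/mol for the barrier in electronic energy above the complex of the two partners at B3LYP-D3(BJ)/def2-SVP in the gas phase came out 8.8 kcal/mol too high.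

Next, the sequence. Do the two forming bonds go one after the other? Along the path C9-H5 and C3-H8 change together. Then the two breaking bonds, the pair on the ethane carbons. C5-H5 reaches half of its change at 39% of the stretch of the path in which the bonds change, and C8-H8 reaches half of its change at 44% of that stretch. For the sequence of this pair, the blind forecast that C5-H5 would change before C8-H8 along the path stays open: the calculation does not settle it. Seen over the whole stretch, the forecast that the path would run in one stage holds: the path runs in one stage.

Back to the same four distances, now on the far side of the top. 98% into the stretch of the path in which the bonds change, the electronic energy at B3LYP-D3(BJ)/def2-SVP in the gas phase stands at 30.3 kcal/mol above the complex of the two partners; C3-H8 is 1.09 Å long (bond order 0.87), C9-H5 is 1.10 Å long (0.91), C8-H8 is 1.82 Å long (0.07), C5-H5 is 2.04 Å long (0.04). At 98% of that stretch the path is not yet at its end: the energy there lies 15.8 kcal/mol above the minimum at the product end of the path. The calculation finds a 14.5 kcal/mol reaction energy in electronic energy between the minima at the two ends of the path at B3LYP-D3(BJ)/def2-SVP in the gas phase. At this level, the step comes out further uphill than the forecaster's guess of a trade close to even in energy.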